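In `CC(=O)[N-:3][N+:5](C)=[CH2:2]` N3 carries the negative charge and an acetyl group, N5 carries the positive charge and a methyl group, and C2 is a methylene end double-bonded to N5. In `COB(OC)[C:4]#[CH:8]` the alkyne carbon C4 bears a boron atom with two methoxy groups, and C8 is the terminal carbon with its hydrogen.

Which bonds change? The step as drawn is `CC(=O)[N-:3][N+:5](C)=[CH2:2].COB(OC)[C:4]#[CH:8]>>COB(OC)[C:4]1=[CH:8][N:3](C(C)=O)[N:5](C)[CH2:2]1`. C2-C4 forms and N3-C8 forms. C2-N5 drops to a single bond, and the triple bond C4-C8 becomes a double bond. The product holds a five-membered ring with both nitrogens in it. As drawn, from left to right, this step is a 1,3-dipolar cycloaddition of an azomethine imine to an alkyne.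

How high should the climb be, and how far down should the step lead? The forecaster reasoned that the empty p orbital on boron would lower the accepting orbital of the alkyne. It thought that the polarization of both molecules would favor pairing N3 with C8 and C2 with C4. That pairing should bring the barrier below that of an unactivated alkyne. The forecaster expected the acetyl group to temper this effect. It reasoned that the bending of the alkyne and the lost delocalization of the dipole would hold the barrier up. For the energy of the whole step, the forecaster reasoned that turning two pi bonds into two sigma bonds would be favorable. It mistakenly expected the lost charge separation to trim that gain, though losing charge separation is in itself stabilizing, and it expected conjugation in the product to recover part of the supposed cost.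

What does the calculation give for the barrier? What follows is electronic energy at ωB97M-V/def2-TZVP on geometries from B3LYP-D3(BJ)/def2-SVP in the gas phase, with each barrier counted from the separated molecules, wherever nothing else is named. The calculation finds a barrier of 9.1 kcal/mol in electronic energy above the separated molecules at ωB97M-V/def2-TZVP//B3LYP-D3(BJ)/def2-SVP in the gas phase. The blind forecast of 16.0 kcal/mol for the barrier in electronic energy above the separated molecules at ωB97M-V/def2-TZVP//B3LYP-D3(BJ)/def2-SVP in the gas phase lies 6.9 kcal/mol over the calculated value.

What happens when the energy is no longer the bare electronic one? With zero-point energy the step has a barrier of 10.0 kcal/mol in electronic energy with zero-point energy above the separated molecules at ωB97M-V/def2-TZVP//B3LYP-D3(BJ)/def2-SVP in the gas phase. Enthalpy brings a barrier of 9.7 kcal/mol in enthalpy above the separated molecules at ωB97M-V/def2-TZVP//B3LYP-D3(BJ)/def2-SVP in the gas phase. Free energy brings a barrier of 22.1 kcal/mol in free energy (harmonic, 1 atm) above the separated molecules at ωB97M-V/def2-TZVP//B3LYP-D3(BJ)/def2-SVP in the gas phase.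

The treatment of low modes after Grimme gives each vibration an entropy between that of a harmonic oscillator and that of a free rotor, the softer vibrations lying closer to the rotor, while zero-point energy and enthalpy stay harmonic. That treatment yields a barrier of 23.4 kcal/mol in free energy (low modes after Grimme, 1 atm) above the separated molecules at ωB97M-V/def2-TZVP//B3LYP-D3(BJ)/def2-SVP in the gas phase.

The standard state comes next. The harmonic treatment now gives a barrier of 20.2 kcal/mol in free energy (harmonic, 1 M) above the separated molecules at ωB97M-V/def2-TZVP//B3LYP-D3(BJ)/def2-SVP in the gas phase. The treatment after Grimme now gives a barrier of 21.5 kcal/mol in free energy (low modes after Grimme, 1 M) above the separated molecules at ωB97M-V/def2-TZVP//B3LYP-D3(BJ)/def2-SVP in the gas phase.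

From where is the climb counted? The two molecules can also start from the complex that they form. That zero gives a barrier of 12.6 kcal/mol in electronic energy above the complex of the two partners at ωB97M-V/def2-TZVP//B3LYP-D3(BJ)/def2-SVP in the gas phase. In free energy the same zero gives a barrier of 14.4 kcal/mol in free energy (harmonic, 1 M) above the complex of the two partners at ωB97M-V/def2-TZVP//B3LYP-D3(BJ)/def2-SVP in the gas phase. Counted from the complex of the two partners the barrier in electronic energy at B3LYP-D3(BJ)/def2-SVP in the gas phase is 4.5 kcal/mol higher than counted from the separated molecules. One caution: in a basis of this size each partner borrows the other's basis functions once the two are close, which lowers the complex and the transition state by a few kcal/mol against the separated molecules (basis-set superposition).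

Where does the step lead? The path ends with a -54.6 kcal/mol reaction energy in electronic energy between the minima at the two ends of the path at ωB97M-V/def2-TZVP//B3LYP-D3(BJ)/def2-SVP in the gas phase. The geometry calculation itself has a -55.7 kcal/mol reaction energy in electronic energy between the minima at the two ends of the path at B3LYP-D3(BJ)/def2-SVP in the gas phase. The step also carries a -61.3 kcal/mol reaction energy in electronic energy between the separate, relaxed molecules of the two sides at ωB97M-V/def2-TZVP//B3LYP-D3(BJ)/def2-SVP in the gas phase. The blind forecast of -46.0 kcal/mol for the reaction energy in electronic energy between the separate, relaxed molecules of the two sides at ωB97M-V/def2-TZVP//B3LYP-D3(BJ)/def2-SVP in the gas phase lies 15.3 kcal/mol over the calculated value.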